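All right, let us start with what is on the board: the diazo molecule `C[C:1](C)=[N+:6]=[N-:4]`, the ethoxy alkene `CCO[CH:9]=[C:5](C)C`, and the methoxymethyl alkene `COC[CH:9]=[C:5](C)C`. Both alkenes carry two methyl groups on C5, and C1 of the diazo molecule carries two methyl groups as well. C9 holds one hydrogen and the group we vary. In the ethoxy member the oxygen sits directly on C9, whereas in the methoxymethyl member a methylene carbon stands between C9 and the oxygen. We write out the ethoxy case: `C[C:1](C)=[N+:6]=[N-:4].CCO[CH:9]=[C:5](C)C>>CCO[C@@H:9]1[N:4]=[N:6][C:1](C)(C)[C:5]1(C)C`. C1-C5 forms and N4-C9 forms, so a ring of five atoms closes. C5-C9 drops to a single bond, and so does C1-N6. Our change therefore sits on an atom that gains a bond.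

The forecaster reasoned that diazoalkanes would act as nucleophilic dipoles, with the dipole's filled orbital meeting the alkene's empty orbital. The forecaster thought that an alkoxy group on C9 would raise that empty orbital and weaken this interaction. The forecaster argued that the ethoxy alkene would lose conjugative stabilization as C9 becomes tetrahedral. The methoxymethyl group should behave much like a plain alkyl chain, and its weak inductive pull should lower the empty orbital a little. The forecaster concluded that the methoxymethyl member would have the lower barrier, and it guessed a size for the gap.

The setting, unless another is named: electronic energy, ωB97M-V/def2-TZVP//B3LYP-D3(BJ)/def2-SVP, the gas phase, with a barrier measured from the separated molecules. The blind forecast that the methoxymethyl member would have the lower barrier holds: the barrier in electronic energy above the separated molecules at ωB97M-V/def2-TZVP//B3LYP-D3(BJ)/def2-SVP in the gas phase for the ethoxy member, 18.6 kcal/mol, is higher than that for the methoxymethyl member, 15.2 kcal/mol. Setting the two members side by side, the barrier in electronic energy above the separated molecules at ωB97M-V/def2-TZVP//B3LYP-D3(BJ)/def2-SVP in the gas phase of the ethoxy member lies 3.4 kcal/mol above that of the methoxymethyl member. Now the size of the gap. The blind forecast of 3.0 kcal/mol for the gap by which the methoxymethyl member would lie below the other, both barriers taken in electronic energy above the separated molecules at ωB97M-V/def2-TZVP//B3LYP-D3(BJ)/def2-SVP in the gas phase, came out 0.4 kcal/mol too small, which counts as a hit.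

Let us look at the two transition states. The varied group stands on C9. The bond to ask about now is N4-C9. In the optimised structures, N4-C9 at the transition state of the ethoxy member, 2.31 Å, is longer than that bond at the transition state of the methoxymethyl member, 2.22 Å. Then we go to the other end of the forming ring, where the calculation has a C1-C5 distance of 2.30 Å at the transition state of the ethoxy member beside a C1-C5 distance of 2.33 Å at the transition state of the methoxymethyl member.

How far has each bond come? By bond order is meant the Wiberg bond order in the IAO basis, at B3LYP-D3(BJ)/def2-SVP. Within the first member on our board, at the transition state of the ethoxy member, C1-C5 and N4-C9 are about equally far along. For the second, C1-C5 and N4-C9 are about equally far along at the transition state of the methoxymethyl member. Between the members, the two members are about the same in the share of its change in bond order that C1-C5 has made and the share of its change in bond order that N4-C9 has made, all at the transition state. As for the place of the saddle point on the path, the transition state is early in both members.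

Next we go to where the step ends, at the closed ring: the reaction energy in electronic energy between the separate, relaxed molecules of the two sides at ωB97M-V/def2-TZVP//B3LYP-D3(BJ)/def2-SVP in the gas phase for the methoxymethyl member, -41.9 kcal/mol, and that for the ethoxy member, -41.4 kcal/mol, are about the same. We also note that the barrier in electronic energy above the separated molecules at B3LYP-D3(BJ)/def2-SVP in the gas phase for the methoxymethyl member, 10.7 kcal/mol, is lower than that for the ethoxy member, 14.3 kcal/mol.

And the N4-C9 distance at the transition state, does it go with the barrier here?

In this pair the lower barrier in electronic energy above the separated molecules at ωB97M-V/def2-TZVP//B3LYP-D3(BJ)/def2-SVP in the gas phase goes with the shorter N4-C9 distance at the transition state.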